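The question is how high the barrier stands and what the transition state looks like when `N[NH:5][CH:2]=O` and `N[CH:3]=[C:8]=[O:1]` give `N[NH:5][C:8](=[O:1])[CH:3](N)[CH:2]=O`. The forecaster pictured a four-centre rearrangement in which the formyl group would pass from N5 to C3 and N5 would bond to C8. It reasoned that C3, C8, N5 and C2 would share one tight ring of four atoms. The forecaster argued that C8 should be strongly electrophilic and should welcome a nitrogen nucleophile. The forecaster judged that C3 should be nucleophilic enough to attack C2, but mistakenly credited this to the help of its amino group, when the π donor that makes C3 nucleophilic is the ketene oxygen. The cost was expected to lie in cutting N5-C2 and in forcing the atoms through a tight geometry with poor orbital alignment. The forecaster assumed that the formyl oxygen would stabilise N5-C2. The forecaster reasoned that the amino groups on N5 and C3 would shave some height off the barrier. It concluded that a four-centre acyl migration of this kind should still be costly. The forecaster expected N5-C2 to be stretched but not yet severed, since C3-C2 would have to be forming already. It expected N5-C8 to be fairly advanced, pulled in by the electrophilic C8. With one bond part broken and the others part made, the transition state should sit near the middle of the path.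

Now the calculation. Partner A is `N[NH:5][CH:2]=O`, which bears C2 and N5, and partner B is `N[CH:3]=[C:8]=[O:1]`, which bears O1, C3 and C8. For the energetics, energies are given in electronic energy at ωB97M-V/def2-TZVP//B3LYP-D3(BJ)/def2-SVP in the gas phase, unless something else is named, and a barrier is counted from the separated molecules. Frontier orbitals open the account: partner A has the HOMO of partner A at -7.1 eV at B3LYP-D3(BJ)/def2-SVP, and partner B has the LUMO of partner B at -1.1 eV at B3LYP-D3(BJ)/def2-SVP. Across the pair, the gap from the HOMO of partner A to the LUMO of partner B at B3LYP-D3(BJ)/def2-SVP, 5.9 eV, is smaller than the gap from the HOMO of partner B to the LUMO of partner A at B3LYP-D3(BJ)/def2-SVP, 6.7 eV. The energy budget of the saddle point has three terms: the 42.5 kcal/mol of electronic energy to distort partner A, the 33.1 kcal/mol of electronic energy to distort partner B and the electronic interaction energy of -59.0 kcal/mol between them add up to the barrier of 16.6 kcal/mol in electronic energy above the separated molecules at B3LYP-D3(BJ)/def2-SVP in the gas phase. The step faces a barrier in electronic energy above the separated molecules at ωB97M-V/def2-TZVP//B3LYP-D3(BJ)/def2-SVP in the gas phase that comes to 20.9 kcal/mol. The blind forecast of 42.0 kcal/mol for the barrier in electronic energy above the separated molecules at ωB97M-V/def2-TZVP//B3LYP-D3(BJ)/def2-SVP in the gas phase was 21.1 kcal/mol too high.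

The bonds at the saddle point come next. The optimised structure has an N5-C8 distance of 1.53 Å at the transition state, on the way to an N5-C8 distance of 1.35 Å at the product end of the path. The blind forecast of 1.70 Å for N5-C8 at the transition state was 0.17 Å too long. For the bond that breaks, the path starts from an N5-C2 distance of 1.36 Å at the reactant end of the path and reaches an N5-C2 distance of 1.68 Å at the transition state. The forecast of 1.75 Å for N5-C2 was 0.07 Å too long, which counts as a hit. The new carbon-carbon link shows a C3-C2 distance of 2.08 Å, set against a C3-C2 distance of 1.53 Å at the product end of the path.

Turning to how far each bond has come, charges are IAO charges and bond orders are Wiberg bond orders in the IAO basis, at B3LYP-D3(BJ)/def2-SVP. The saddle point carries a bond order of 0.43 for C3-C2 at the transition state, a bond order of 0.80 for N5-C8 and a bond order of 0.64 for N5-C2. The remaining bond that changes in the drawing, C3-C8, shows a bond order of 1.18, and C8-O1, drawn double in both reactant and product, shows a bond order of 1.76. Measured against the two ends of the path, C3-C2 has made 45% of its change in bond order, and N5-C8 has made 63% of its change in bond order. Likewise, N5-C2 has made 50% of its change in bond order. For the path as a whole, along the path the bonds change in one stage, and along the path N5-C2 and C3-C2 change together. On average the three forming and breaking bonds stand at 53% of their change in bond order at the transition state. The blind forecast that the transition state would be central holds: the transition state is central.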